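Trace the step `COc1ccc([C:4]2=[CH:6][C:9](=O)[C@H:5]2C#N)cc1>>COc1ccc(/[C:4]([CH:6]=[C:9]=O)=[CH:5]/C#N)cc1` from the reactant end to the product end: which bonds change, how high is the barrier, and where does the transition state lie?

Start with the groups on the reacting atoms. C4 carries a methoxyphenyl ring, and C6, its partner in the ring double bond, carries one hydrogen. C9 is the carbonyl carbon, doubly bonded to oxygen and singly bonded to C6 and C5. C5 is the stereocentre: it carries the cyano group and one hydrogen, and it is bonded to C4 and C9. The reactant is a four-membered ring. Going round it, the atoms are C4, C6, C9 and C5.

In the product the ring is gone. C4 still carries the methoxyphenyl ring, but its double bond now runs to C5, which keeps the cyano group. C6 links C4 to a ketene unit, in which C9 keeps its oxygen. The methoxyphenyl ring and the cyano group stay on their carbons in both drawings, so neither of those bonds is among the bonds that change.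

Reading the two drawings side by side, one bond breaks and none forms. C9-C5 breaks. C9-C6 rises to a double bond, C4-C5 rises to a double bond, and C6-C4 drops to a single bond.

As drawn, from left to right, this step is an electrocyclic ring opening of a cyclobutenone to a vinylketene.

The forecaster reasoned that the cyano group would stabilise the partial charge or radical character developing at C5. The forecaster argued that the methoxyphenyl ring would feed electron density into the opening framework. It concluded that the barrier should lie somewhat below that of a bare cyclobutenone. The forecaster pictured bond breaking and the shift of the double bonds occurring together, so that a single transition state would join the two ends with no intermediate. The forecaster judged that the step would be neither strongly exothermic nor strongly endothermic, so the transition state should lie roughly midway along the path.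

Now to the path, and first to its terms: unless something else is named, an energy here is an electronic energy at B3LYP-D3(BJ)/def2-SVP in the gas phase, and a barrier is counted from the minimum at the reactant end of the path. The bond orders are of Wiberg's kind, in the IAO basis.

The bond to watch is C9-C5, the ring bond that breaks, with the cyano-bearing carbon at one end and the carbonyl carbon at the other. Where does it stand on the way up the barrier? 49% into the stretch of the path in which the bonds change, the electronic energy at B3LYP-D3(BJ)/def2-SVP in the gas phase stands at 20.4 kcal/mol above the minimum at the reactant end of the path; C9-C5 is 2.09 Å long (bond order 0.45).

The next place to look is the saddle point. The transition state lies at 58% of the stretch of the path in which the bonds change. At the saddle point itself, 58% into the stretch of the path in which the bonds change, the electronic energy at B3LYP-D3(BJ)/def2-SVP in the gas phase stands at 21.0 kcal/mol above the minimum at the reactant end of the path; C9-C5 is 2.17 Å long (bond order 0.36).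

What does it cost to reach that saddle point? The climb comes out as a 21.0 kcal/mol barrier in electronic energy above the minimum at the reactant end of the path at B3LYP-D3(BJ)/def2-SVP in the gas phase. Beside it stands a 23.8 kcal/mol barrier in electronic energy above the minimum at the reactant end of the path at ωB97M-V/def2-TZVP//B3LYP-D3(BJ)/def2-SVP in the gas phase. On the height of the climb, the blind forecast of 27.0 kcal/mol for the barrier in electronic energy above the minimum at the reactant end of the path at B3LYP-D3(BJ)/def2-SVP in the gas phase lies 6.0 kcal/mol over the calculated value. The blind forecast that the transition state would be central does not hold: judged by how far the bond changes have come, the transition state is late. As for the shape of the path, the forecast that the path would run in one stage holds: the path runs in one stage.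

One more place remains to look at on the far side of the saddle point, again through C9-C5: the close of the stretch in which the bonds change. 97% into the stretch of the path in which the bonds change, the electronic energy at B3LYP-D3(BJ)/def2-SVP in the gas phase stands at 13.4 kcal/mol above the minimum at the reactant end of the path; C9-C5 is 2.53 Å long (bond order 0.10).

At 97% of that stretch the path is not yet at its end: the energy there lies 17.1 kcal/mol above the minimum at the product end of the path. Over the whole step the calculation gives a -3.7 kcal/mol reaction energy in electronic energy between the minima at the two ends of the path at B3LYP-D3(BJ)/def2-SVP in the gas phase.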